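Start with the drawing and with what sits on each atom that takes part: `CC(=O)/[CH:8]=[N+:3](/C)[O-:2].CC(=O)N(C)[CH:4]=[CH2:6]>>CC(=O)N(C)[C@H:4]1[O:2][N:3](C)[C@H:8](C(C)=O)[CH2:6]1`. In the left-hand molecule, `CC(=O)/[CH:8]=[N+:3](/C)[O-:2]`, C8 carries one hydrogen and an acetyl group, and it is double-bonded to N3. N3 bears a methyl group and the formal positive charge. O2, bonded to N3, bears the formal negative charge, so the two charges sit on neighbouring atoms. In the other molecule, `CC(=O)N(C)[CH:4]=[CH2:6]`, the double bond runs from C4 to C6. C6 is a bare methylene end with two hydrogens. C4 has one hydrogen and carries an amide nitrogen, and that nitrogen bears a methyl group and an acetyl group. This molecule has no formal charges. An acetyl group therefore sits directly on a reacting carbon on one side, and an amide nitrogen sits directly on a reacting carbon on the other.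

The step drawn here, read from left to right, is a 1,3-dipolar cycloaddition of a nitrone to an alkene.

Two bonds form, C8-C6 and O2-C4, and a ring of five atoms closes: C4, O2, N3, C8 and C6. In the product, `CC(=O)[C@@H:8]1[CH2:6][C@@H:4](N(C)C(C)=O)[O:2][N:3]1C`, C8-N3 drops to a single bond, C6-C4 drops to a single bond, and both formal charges are gone. Going round the new ring, N3 and O2 are still bonded to each other, and N3 keeps its methyl group. C8 keeps the acetyl group, C4 keeps the amide nitrogen, and C6 is now the methylene between C8 and C4. The transition state in the calculation is endo and s-trans, with the oxygen of the carbonyl group on C8 on the side of its bond to C8 away from the double bond C8-N3.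

From here on, the numbers are those of the calculation. The setting, unless another is named: electronic energy, B3LYP-D3(BJ)/def2-SVP, the gas phase, with a barrier measured from the complex of the two partners. By bond order is meant the Wiberg bond order in the IAO basis.

Now watch the pair C8 and C6 and the pair O2 and C4. 3% of the way along the stretch of the path in which the bonds change, the electronic energy at B3LYP-D3(BJ)/def2-SVP in the gas phase lies 10.2 kcal/mol above the complex of the two partners; C8-C6 measures 2.71 Å (bond order 0.05), O2-C4 measures 2.59 Å (0.05).

How high is the barrier for this step? The calculation gives a barrier that comes to 22.0 kcal/mol in electronic energy above the complex of the two partners at B3LYP-D3(BJ)/def2-SVP in the gas phase. Right beside it stands a barrier that comes to 23.9 kcal/mol in electronic energy above the complex of the two partners at ωB97M-V/def2-TZVP//B3LYP-D3(BJ)/def2-SVP in the gas phase.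

Where does the transition state lie on the stretch? 50% of the stretch of the path in which the bonds change lies before the transition state. And how far have the two forming bonds come there? The two forming bonds have made 42% of their change in bond order at the transition state, on average: by that measure (under 40% early, over 60% late) it is central; where it lies on the way, in per cent of the stretch, is another measure.

Back to C8 and C6, and to O2 and C4. 50% of the way along the stretch of the path in which the bonds change, the electronic energy at B3LYP-D3(BJ)/def2-SVP in the gas phase lies 22.0 kcal/mol above the complex of the two partners; C8-C6 measures 2.07 Å (bond order 0.47), O2-C4 measures 2.16 Å (0.32).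

The point at 50% of that stretch is not the path's end: its energy stands 33.4 kcal/mol above the minimum at the product end of the path. The step as a whole carries a reaction energy of -11.4 kcal/mol in electronic energy between the minima at the two ends of the path at B3LYP-D3(BJ)/def2-SVP in the gas phase.

The path has a single stage. B3LYP-D3(BJ)/def2-SVP puts this step's reaction energy too high: on the same geometries ωB97M-V/def2-TZVP gives -21.1 kcal/mol.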